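In `C/[CH:2]=[CH:4]/[CH:9]=[CH2:6].CC1(C)CC(C)(C)[C:3]1=[S:1]>>CC1(C)CC(C)(C)[C:3]12[C@H:2](C)[CH:4]=[CH:9][CH2:6][S:1]2`, two bonds have to be made, C2-C3 and C6-S1, and none has to be broken outright. The step drawn here, read from left to right, is a hetero-Diels-Alder reaction of a diene with a thiocarbonyl compound. The diene is an open chain of four carbons, C2, C4, C9 and C6, with double bonds C2-C4 and C9-C6 joined through the single bond C4-C9. C6 is a methylene end, and C2 bears one hydrogen and a methyl group. The thiocarbonyl partner is a four-membered carbocycle in which C3 carries the double bond to S1, and each ring neighbour of C3 is a quaternary carbon bearing two methyl groups. C3-S1 drops to a single bond, as do C2-C4 and C9-C6, and C4-C9 rises to a double bond. New in the product is a six-membered ring of S1, C3, C2, C4, C9 and C6, with its one double bond at C4-C9; C3 is now a spiro centre, C2 a stereocentre bearing the methyl group, and C6 a methylene group on sulfur. Geometries from B3LYP-D3(BJ)/def2-SVP; on them electronic energies in the gas phase, barriers from the separated molecules. 17.4 kcal/mol at B3LYP-D3(BJ)/def2-SVP, 20.6 kcal/mol at B3LYP-D3(BJ)/def2-TZVP: this step's barrier moves by +3.2 kcal/mol between the two. Its class, 148 steps computed alike, has a median of +3.6 kcal/mol for that change, with eight of ten from +2.6 kcal/mol to +4.5 kcal/mol: this step lies inside that span. Take the barrier at B3LYP-D3(BJ)/def2-SVP of a next step computed alike and add the median of its class; the barrier at B3LYP-D3(BJ)/def2-TZVP should lie within 1.0 kcal/mol of that: in eight of ten cases or more a counted step stayed within the allowance. This step's own barriers, 17.4 kcal/mol at B3LYP-D3(BJ)/def2-SVP and 20.6 kcal/mol at B3LYP-D3(BJ)/def2-TZVP, differ by 3.2 kcal/mol; after the median is added the sum, 21.0 kcal/mol, stands 0.4 kcal/mol away, within the allowance. This step is itself among the 148 steps counted.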